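`CO[CH:7]=[C:4]=O.CC(C)[C:6](C)=[C:2]=O`

A methoxy group and a hydrogen sit on C7 of `CO[CH:7]=[C:4]=O`, and C7 is doubly bonded to C4, which carries a ketene oxygen. A methyl group and an isopropyl group sit on C6 of `CC(C)[C:6](C)=[C:2]=O`, and C6 is doubly bonded to C2, which carries the other ketene oxygen. The reaction as drawn is `CO[CH:7]=[C:4]=O.CC(C)[C:6](C)=[C:2]=O>>CO[C@H:7]1[C:4](=O)[C@@:6](C)(C(C)C)[C:2]1=O`. As drawn, from left to right, this step is a [2+2] cycloaddition of two ketenes to a cyclobutane-1,3-dione. Each reactant contains a cumulated chain of three atoms: carbon, carbon, oxygen. C4 and C2 are the central carbons of these chains, each bonded to two neighbours, and neither bears a hydrogen or a carbon substituent. C7 and C6 are the terminal carbons. C7 carries one hydrogen and a group linked through oxygen, whereas C6 carries two carbon groups and no hydrogen. The reacting atoms pair crosswise. The new bond C7-C2 joins the methoxy-bearing terminal carbon of one ketene to the central carbon of the other, and the new bond C4-C6 joins the remaining central carbon to the terminal carbon with the methyl and isopropyl groups. Two bonds form, and none breaks as drawn. C7-C4 drops to a single bond, and C6-C2 drops to a single bond. Both carbon-oxygen double bonds remain as drawn, so C4 and C2 become ketone carbons. The product contains a new ring of four carbon atoms, in which C4 and C2 stand opposite each other. C7 retains its hydrogen and methoxy group, C6 retains its methyl and isopropyl groups, and each is now a stereocentre. Both barriers are electronic energies in the gas phase, counted from the separated molecules, on geometries from B3LYP-D3(BJ)/def2-SVP. This step's barrier reads 12.2 kcal/mol at B3LYP-D3(BJ)/def2-SVP and 16.2 kcal/mol at B3LYP-D3(BJ)/def2-TZVP, a move by +4.0 kcal/mol. Eight of ten of the 99 steps of its class computed alike show a move between +1.7 kcal/mol and +4.0 kcal/mol, with a median of +3.0 kcal/mol: this step lies at the upper edge of that span. What to allow for on a next step of this class computed alike: 1.3 kcal/mol around the barrier at B3LYP-D3(BJ)/def2-SVP with the class's median added, as in eight of ten or more of these steps. For this step the sum is 15.2 kcal/mol and the barrier at B3LYP-D3(BJ)/def2-TZVP 16.2 kcal/mol: 1.0 kcal/mol apart, within the allowance; without the median added the miss is 4.0 kcal/mol; this step is itself among the 99 steps counted.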